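How high is the barrier when rhodium takes the thiophene carbon in this complex? Here is the step: `[Rh+2:5]<-1<-2<-3<-4(<-[c]5(C)[c-]1([c]2(C)[c]3(C)[c]54C)C)([O:1]C(C)=[O:2])<-[n:3]1c(nn(CCCC)c2nc(n(c(=O)c1-2)C)=O)-c1[cH:4]cc(C)s1>>[Rh+2:5]<-1<-2<-3<-4<-5(<-[O:1]=C([OH:2])C)([c:4]6cc(sc6-c6[n:3]5c5-c(nc(n(c5=O)C)=O)n(CCCC)n6)C)<-[c-]5(C)[c]1(C)[c]2([c]3(C)[c]45C)C`. As drawn, the step is a metalation of an aromatic carbon by rhodium, with the proton passed to a bound carboxylate. As drawn, Rh5-C4 and H4-O2 form, and C4-H4 breaks. In the starting complex Rh5 carries pentamethylcyclopentadienyl and acetate. The acetate sits on the metal through O1, with O2 free, and the fused heterocycle holds the metal through N3. The thiophene hangs on the carbon next to N3, and C4 lies beside its point of attachment. The drawing leaves it out, but at the start C4 is in contact with Rh5. Opening the carboxylate chelate comes before this step and is not in the barrier. The coordinates and energies were computed with OrbMol v2, which is a neural network potential.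

The forecaster saw the structures, the kind of step and a remark on the starting form, and no number. It reasoned that the start already stood well along the path, with N3 holding the metal, O2 pointing towards H4 and the costly rearrangements of acetate and thiophene paid for before this minimum, leaving only the concerted proton shift. It judged the cationic metal still electrophilic despite the strongly donating ring, and took the electron-poor heterocycle to sharpen that demand and make H4 somewhat more acidic. With the electron-rich carbon C4 ready to take the metal and the new metallacycle adding little strain, it settled on a small barrier. It pictured a fairly central saddle, the proton roughly shared between C4 and O2, and the forming metal-carbon bond only slightly longer than its final length. In the product it saw a strong metal-aryl bond replacing the carbon-hydrogen bond, with neutral acetic acid kept on the metal through O1. That acid was a weaker ligand than acetate, yet the cation held it in the gas phase and its acidic hydrogen could make a further contact, and it called the step mildly downhill.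

Now the calculation. OrbMol v2 approximates ωB97M-V/def2-TZVPD; a small network trained at this level on similar steps corrected the electronic energies. The complex carries a single positive charge overall, with no counterion. The measure is gas-phase electronic energy, from the first minimum. The calculation yields a climb of 9.6 kcal/mol to the saddle point. One starting conformer underlies the barrier. The guess for the barrier, 8.0 kcal/mol, turned out 1.6 kcal/mol too low. The step ends 8.6 kcal/mol below its start, and the product form faces a return barrier of 18.2 kcal/mol. On the end minus the start the forecaster said -3.0 kcal/mol, which is 5.6 kcal/mol too high. Electronic energies contain no zero-point energy, while a hydrogen moves in this step.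

On to the geometry. At the saddle point Rh5-C4 is 2.23 Å; it is 2.57 Å in the reactant form and 2.03 Å in the product form. The guess for Rh5-C4 in the transition state, 2.20 Å, lay 0.03 Å too short. C4-H4 goes from 1.08 Å in the reactant form to 1.29 Å at the transition state. On C4-H4 in the transition structure the forecaster said 1.35 Å, which is 0.06 Å too long. H4-O2 passes from 1.34 Å at the saddle point to 0.98 Å in the product form. The angle C4-H4-O2 measures 172° at the saddle. In the reactant form Rh5-O1 is 2.05 Å, at the saddle point 2.09 Å, in the product form 2.16 Å. The angle N3-Rh5-C4 is 77° at the saddle point and 78° in the product form. The angle O1-Rh5-C4 measures 96° in the transition structure.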